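What happens in the step `O=[N+]([O-])/[CH:6]=[CH:5]/[CH:7]=[CH2:3].FC[CH:4]=[O:2]>>O=[N+]([O-])[C@H:6]1[CH:5]=[CH:7][CH2:3][C@H:4](CF)[O:2]1`, what does its transition state look like, and how high is its barrier?

The nitro group sits on C6, one end of the chain C6, C5, C7, C3, and the other end, C3, is a methylene end. The fluoromethyl group sits on C4, the carbonyl carbon that carries O2. The step drawn here, read from left to right, is a hetero-Diels-Alder reaction of a diene with a heterodienophile. Partner A is `[CH2:3]=[CH:7]/[CH:5]=[CH:6]/[N+](=O)[O-]`, which bears C3, C5, C6 and C7, and partner B is `[O:2]=[CH:4]CF`, which bears O2 and C4. Two bonds form, C3-C4 and C6-O2, and no bond breaks. C5-C7 rises to a double bond. C3-C7 and C5-C6 each drop to a single bond, and so does C4-O2. The product is a six-membered ring with the nitro group on C6 and the fluoromethyl group on C4.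

The forecaster reasoned that the nitro group would make both C6 and C3 electrophilic, but was mistaken about C6, since the group makes the far end of the diene, C3, the electrophilic one. It thought C4 electrophilic too, with O2 as the one nucleophilic atom among the four. The forecaster concluded that two electron-poor partners would gain weak frontier-orbital stabilisation and face a high barrier. The forecaster argued that the bond from O2 to C6 should lead, while the contact between the two electrophilic carbons C3 and C4 should lag. The forecaster assumed carbon-oxygen bonds to be intrinsically shorter than carbon-carbon bonds, so that C6-O2 should be the shorter contact.

The optimised saddle point shows lengths of 2.02 Å for C3-C4 and 2.01 Å for C6-O2 at the transition state. For the carbon-carbon contact, the forecast of 2.25 Å for C3-C4 proved 0.23 Å too long. The forecast of 1.95 Å for C6-O2 proved 0.06 Å too short, which counts as a hit. The motion across this point is a mode with a single imaginary frequency of 569i cm-1. Of the stretching of the two forming bonds in the imaginary mode, C3-C4 makes up 69%.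

Next comes the progress of each new bond. Bond orders are Wiberg bond orders in the IAO basis and charges are IAO charges, at B3LYP-D3(BJ)/def2-SVP. C3-C4 stands at 47% of its change in bond order at the transition state, and C6-O2 stands at 33% of its change in bond order. The blind forecast that C6-O2 would be further along than C3-C4 at the transition state has the numbers leaning against it: they put C3-C4 ahead, though not by enough on every measure for a firm call. Over the path as a whole, the saddle point is central, and the path has a single stage.

Which partner gives up electrons? Partner A has given up 0.18 e of charge at the transition state, and partner B has taken up 0.18 e of charge at the transition state. On the orbital side, the gap from the HOMO of partner B to the LUMO of partner A at B3LYP-D3(BJ)/def2-SVP, 4.6 eV, is smaller than the gap from the HOMO of partner A to the LUMO of partner B at B3LYP-D3(BJ)/def2-SVP, 6.2 eV.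

How high is the barrier? Unless something else is named, barriers are counted from the separated molecules and given in electronic energy, in the gas phase, at ωB97M-V/def2-TZVP//B3LYP-D3(BJ)/def2-SVP. The path computed for this step runs through the exo saddle point, though the endo one is lower in energy. The calculation gives a 26.8 kcal/mol barrier above the separated molecules, in electronic energy at ωB97M-V/def2-TZVP//B3LYP-D3(BJ)/def2-SVP in the gas phase. The blind forecast of 30.0 kcal/mol for the barrier in electronic energy above the separated molecules at ωB97M-V/def2-TZVP//B3LYP-D3(BJ)/def2-SVP in the gas phase proved 3.2 kcal/mol too high.

What does bending each partner into shape cost? The 26.2 kcal/mol of electronic energy to distort partner A, the 15.1 kcal/mol of electronic energy to distort partner B and the electronic interaction energy of -20.1 kcal/mol between them add up to the barrier of 21.2 kcal/mol in electronic energy above the separated molecules at B3LYP-D3(BJ)/def2-SVP in the gas phase.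

Where does the step end? The calculation closes it with a reaction energy that comes to -34.0 kcal/mol between the separate, relaxed molecules of the two sides, in electronic energy at ωB97M-V/def2-TZVP//B3LYP-D3(BJ)/def2-SVP in the gas phase.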